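Question: which bonds change when these two molecules add to each other, and how large is the barrier of the step?

In `CC[N+:6](=[CH2:2])[O-:3]` an ethyl group sits on the positively charged N6, which also bears the methylene end C2 through a double bond and the negatively charged O3 through a single bond. In `FC(F)(F)[N:4]=[CH2:9]` a trifluoromethyl group sits on N4, which is joined to the methylene end C9 by a double bond. The product as drawn is `CC[N:6]1[CH2:2][CH2:9][N:4](C(F)(F)F)[O:3]1`.

As drawn, from left to right, this step is a 1,3-dipolar cycloaddition of a nitrone to an imine. This way round is one of two ways in which these two partners could add; calculation alone does not settle which way such partners take in an experiment.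

Two bonds form: C2-C9 joins the two methylene carbons, and O3-N4 joins the oxygen of the nitrone to the nitrogen of the imine. C2-N6 drops to a single bond, and C9-N4 drops to a single bond. The new ring has five members: N6, C2, C9, N4 and O3. In it, O3 bears two nitrogens, C2 and C9 each bear a carbon and a nitrogen beside their two hydrogens, N6 and N4 each carry three single bonds, and the formal charges on N6 and O3 are gone.

Measured from the separated molecules, the two barriers share one level, B3LYP-D3(BJ)/def2-SVP in the gas phase, which also gave geometries and harmonic frequencies; in this class two molecules meet at the saddle point. Zero-point energy is what a molecule's vibrations keep at absolute zero; a barrier takes in its change from starting point to saddle point. On this step a correction of +1.6 kcal/mol links the electronic barrier, 6.8 kcal/mol, to the barrier with zero-point energy, 8.4 kcal/mol. The median of the corrections over 65 counted steps of this class is +2.0 kcal/mol; between +1.6 kcal/mol and +2.2 kcal/mol lie four of five; the step told here lies at the lower end of that range. To estimate a further step of this class, add 2.0 kcal/mol to its electronic barrier and expect to be within 0.4 kcal/mol, as for at least four in five counted steps. 6.8 kcal/mol plus 2.0 kcal/mol makes 8.8 kcal/mol; computed: 8.4 kcal/mol; the gap, 0.4 kcal/mol, lies inside the margin.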